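How high is the barrier of the step `CC(=O)OC[C:3]1=[C:1](C)[C:10](=[O:9])[C:4](=[O:2])[O:6]1>>CC(=O)OC[C:3]([C:1](C)=[C:10]=[O:9])=[O:6].[C-:4]#[O+:2]`, and how far does that number differ from level to level?

Two bonds have to break, O6-C4 and C4-C10, and the drawing makes no new one. Both belong to C4, an atom of the five-membered ring C3, C1, C10, C4, O6, and C4 carries O2. C4 leaves the ring with O2 as carbon monoxide, and C4-O2 rises to a triple bond. O6 stays on C3, and O6-C3 rises to a double bond. C1-C3 drops to a single bond, while C10-C1 rises to a double bond, and C10 keeps O9. The methyl group on C1 and the ester group on the methylene attached to C3 take no part in the drawn bond changes. The step drawn here, read from left to right, is a loss of carbon monoxide from a furan-2,3-dione to an alpha-oxoketene.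

The saddle point and the minima on both sides were optimised at B3LYP-D3(BJ)/def2-SVP, and every other level here is a single point on those structures. What barrier and what reaction energy belong to the level of the optimisation? What does each single point give, and how far does its barrier stand from that value?

The setting, unless another is named: electronic energy, B3LYP-D3(BJ)/def2-SVP, the gas phase, with a barrier measured from the reactant at its lowest located minimum. The step meets a barrier that comes to 30.0 kcal/mol in electronic energy above the reactant at its lowest located minimum at B3LYP-D3(BJ)/def2-SVP in the gas phase. Between its two sides stands a reaction energy that comes to 19.3 kcal/mol in electronic energy between the separate, relaxed molecules of the two sides at B3LYP-D3(BJ)/def2-SVP in the gas phase.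

Now the single points, starting with B3LYP/6-31G(d). The step meets a barrier that comes to 29.2 kcal/mol in electronic energy above the reactant at its lowest located minimum at B3LYP/6-31G(d)//B3LYP-D3(BJ)/def2-SVP in the gas phase. Its two sides are separated by a reaction energy that comes to 16.6 kcal/mol in electronic energy between the separate, relaxed molecules of the two sides at B3LYP/6-31G(d)//B3LYP-D3(BJ)/def2-SVP in the gas phase. In electronic energy in the gas phase, the change from B3LYP-D3(BJ)/def2-SVP to B3LYP/6-31G(d)//B3LYP-D3(BJ)/def2-SVP moves the barrier, counted from the reactant at its lowest located minimum, by 0.8 kcal/mol: the two values count as about the same.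

Next comes B3LYP-D3(BJ)/6-31G(d), on the same basis set. The step now has a barrier that comes to 28.8 kcal/mol in electronic energy above the reactant at its lowest located minimum at B3LYP-D3(BJ)/6-31G(d)//B3LYP-D3(BJ)/def2-SVP in the gas phase. Its two sides are separated by a reaction energy that comes to 19.2 kcal/mol in electronic energy between the separate, relaxed molecules of the two sides at B3LYP-D3(BJ)/6-31G(d)//B3LYP-D3(BJ)/def2-SVP in the gas phase. In electronic energy in the gas phase, the change from B3LYP-D3(BJ)/def2-SVP to B3LYP-D3(BJ)/6-31G(d)//B3LYP-D3(BJ)/def2-SVP lowers the barrier, counted from the reactant at its lowest located minimum, by 1.2 kcal/mol.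

The following single point is B3LYP-D3(BJ)/def2-TZVP. Here the step has a barrier that comes to 26.3 kcal/mol in electronic energy above the reactant at its lowest located minimum at B3LYP-D3(BJ)/def2-TZVP//B3LYP-D3(BJ)/def2-SVP in the gas phase. For its two sides there is a reaction energy that comes to 12.8 kcal/mol in electronic energy between the separate, relaxed molecules of the two sides at B3LYP-D3(BJ)/def2-TZVP//B3LYP-D3(BJ)/def2-SVP in the gas phase. In electronic energy in the gas phase, the change from B3LYP-D3(BJ)/def2-SVP to B3LYP-D3(BJ)/def2-TZVP//B3LYP-D3(BJ)/def2-SVP lowers the barrier, counted from the reactant at its lowest located minimum, by 3.7 kcal/mol.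

With another functional and its own basis set, the step has a barrier that comes to 29.0 kcal/mol in electronic energy above the reactant at its lowest located minimum at M06-2X/6-311+G(d,p)//B3LYP-D3(BJ)/def2-SVP in the gas phase. For its two sides there is a reaction energy that comes to 12.0 kcal/mol in electronic energy between the separate, relaxed molecules of the two sides at M06-2X/6-311+G(d,p)//B3LYP-D3(BJ)/def2-SVP in the gas phase. In electronic energy in the gas phase, the change from B3LYP-D3(BJ)/def2-SVP to M06-2X/6-311+G(d,p)//B3LYP-D3(BJ)/def2-SVP moves the barrier, counted from the reactant at its lowest located minimum, by 1.0 kcal/mol: the two values count as about the same.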